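Let's put the step on the board: `C[C:7](O)=[O:2].C[CH2:9][C:6](C)(N)[OH:5]>>C[C:6](N)=[O:5].C[C:7](O)([OH:2])[CH2:9]C`. Two new bonds have to be made, C9-C7 and H5-O2, and two have to be broken, C6-C9 and O5-H5. C9 is the methylene end of the ethyl group on C6, and it has to leave C6 for the carboxyl carbon C7. H5 starts on O5 and has to pass to O2. C6-O5 rises to a double bond, and C7-O2 drops to a single bond.

The calculation locates the saddle point of this step, and the minima on both sides, at B3LYP-D3(BJ)/def2-SVP. At that saddle point the reacting atoms form a ring of six atoms: C9, C7, O2, H5, O5 and C6. Every other level we use is a single point on those geometries.

So we have some questions to put. How high does the saddle point stand at the level of the geometry? What do the single points give for the same step? What do the two sides of the reaction come to? And in which direction, and by how much, do the barriers differ from level to level?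

For the energies on the board, barriers are counted from the separated molecules; unless something else is named they are given in electronic energy, in the gas phase, at B3LYP-D3(BJ)/def2-SVP. We open a column with a 57.2 kcal/mol barrier in electronic energy above the separated molecules at B3LYP-D3(BJ)/def2-SVP in the gas phase. Now the single points on those geometries. Next in the column we write a 68.9 kcal/mol barrier in electronic energy above the separated molecules at M06-2X/def2-TZVP//B3LYP-D3(BJ)/def2-SVP in the gas phase. The column ends with a 70.3 kcal/mol barrier in electronic energy above the separated molecules at ωB97M-V/def2-TZVP//B3LYP-D3(BJ)/def2-SVP in the gas phase.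

Now the two ends of the step, with `CC(N)=O` and `CCC(C)(O)O` on one side and the starting pair on the other. A second column opens with a -2.0 kcal/mol reaction energy in electronic energy between the separate, relaxed molecules of the two sides at B3LYP-D3(BJ)/def2-SVP in the gas phase. It continues with a -1.6 kcal/mol reaction energy in electronic energy between the separate, relaxed molecules of the two sides at M06-2X/def2-TZVP//B3LYP-D3(BJ)/def2-SVP in the gas phase. It closes with a -1.3 kcal/mol reaction energy in electronic energy between the separate, relaxed molecules of the two sides at ωB97M-V/def2-TZVP//B3LYP-D3(BJ)/def2-SVP in the gas phase.

Back to the barriers, and we set each single point against the level of the geometry, in the same order as before. Going from B3LYP-D3(BJ)/def2-SVP to M06-2X/def2-TZVP//B3LYP-D3(BJ)/def2-SVP, in electronic energy in the gas phase, raises the barrier, counted from the separated molecules, by 11.7 kcal/mol. For the remaining single point, going from B3LYP-D3(BJ)/def2-SVP to ωB97M-V/def2-TZVP//B3LYP-D3(BJ)/def2-SVP, in electronic energy in the gas phase, raises the barrier, counted from the separated molecules, by 13.0 kcal/mol.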